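`C[C:4](=[CH2:5])[C:7](F)=[CH2:2].C1CC1[CH:3]=[O:6]>>C[C:4]1=[C:7](F)[CH2:2][O:6][C@H:3](C2CC2)[CH2:5]1`

As drawn, a diene bearing a methyl group and a fluorine meets an aldehyde that carries a cyclopropyl ring, and a six-membered ring with one oxygen results. Two bonds form: C5-C3 and C2-O6. The carbonyl group becomes a single carbon-oxygen link, and the ring keeps one double bond between the methyl-bearing and the fluorine-bearing carbon.

For the diene and the aldehyde, where the path begins, the two partners lie side by side in one complex.

In e, and in the order reactant end of the path, transition state, product end, the labelled atoms bear these IAO charges, at B3LYP-D3(BJ)/def2-SVP: C5 -0.29, -0.29, -0.25; C4 0.00, 0.04, -0.04; C7 0.28, 0.24, 0.24; C2 -0.35, -0.17, -0.05; C3 0.27, 0.16, 0.11; O6 -0.40, -0.44, -0.39.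

C3 is the carbonyl carbon of the aldehyde, with the cyclopropyl ring next to it; the largest shift toward negative charge among the labelled atoms on the way to the transition state is C3's: 0.11 e.

C2 is the methylene end of the diene next to the fluorine-bearing carbon, and in the product it is bonded to the ring oxygen; the largest shift toward positive charge among the labelled atoms on the way to the transition state is C2's: 0.18 e.

Again reactant end, transition state, product end of the path: the Wiberg orders (IAO basis, at B3LYP-D3(BJ)/def2-SVP) of the bonds that change: C5-C3 0.01, 0.49, 0.99; C2-O6 0.01, 0.37, 0.98; C4-C7 1.04, 1.35, 1.79; C5-C4 1.86, 1.38, 1.01; C7-C2 1.84, 1.44, 1.00; C3-O6 1.87, 1.41, 0.94.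

C5-C3 joins the methylene end beside the methyl-bearing carbon to the carbonyl carbon, and C2-O6 joins the other methylene end to the carbonyl oxygen. In the exo transition state the reacting atoms form a ring of six atoms, and none of the bonds that form or break is clearly ahead at the transition state: each has gone through 37% to 49% of its change in bond order.

A synchronicity of 1 would mean that the bonds that form or break (C5-C3 and C2-O6) have all gone through the same share of their change in bond order at the transition state; it is 0.86, and the bonds that only change their order are not counted in it.

Reactant end of the path, transition state, product end: in that order, the sum of the Wiberg orders of the changing bonds that end at one atom: C3 (C5-C3 and C3-O6): 1.88, 1.90, 1.93, all three within 0.10 of each other; C2 (C2-O6 and C7-C2): 1.85, 1.81, 1.98, the transition state's neither the lowest nor the highest of the three by as much as 0.10.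

For the ring closure of the diene and the aldehyde the calculation gives a barrier of 32.0 kcal/mol in electronic energy above the separated molecules at ωB97M-V/def2-TZVP//B3LYP-D3(BJ)/def2-SVP in the gas phase.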